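Note to self: two orientations of one ring closure. Both paths share the same two starting molecules, `O=[C:5]=[C:9](F)F` and `N#CC[C:2]#[C:6]C(F)(F)F`, and on both the same four carbons do the work. In the first molecule C5 carries the oxygen, C9 carries the two fluorines, and a double bond joins them. In the second molecule a triple bond joins C2 and C6; C2 carries the methylene arm that leads to the cyano group, and C6 carries the trifluoromethyl group. Whichever way the two molecules meet, each new bond runs from C5 or C9 to C2 or C6. C9-C5 drops to a single bond in both drawn products, and the triple bond C2-C6 ends up as a double bond. Each product holds a ring of four carbons with a ketone in it, and the methylene arm and the trifluoromethyl group stay on the ring's double bond.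

The paths part at the pairing. On the lighter-group carbon to carbonyl carbon path, `O=[C:5]=[C:9](F)F.N#CC[C:2]#[C:6]C(F)(F)F>>N#CC[C:2]1=[C:6](C(F)(F)F)[C:9](F)(F)[C:5]1=O`, C5-C2 forms and C9-C6 forms. The ketone carbon ends up beside the carbon with the methylene arm, and the two fluorines end up beside the carbon with the trifluoromethyl group. The heavier-group carbon to carbonyl carbon path, `O=[C:5]=[C:9](F)F.N#CC[C:2]#[C:6]C(F)(F)F>>N#CC[C:2]1=[C:6](C(F)(F)F)[C:5](=O)[C:9]1(F)F`, pairs the atoms the other way: C5-C6 forms and C9-C2 forms. Now the ketone carbon stands next to the carbon with the trifluoromethyl group, and the two fluorines stand next to the carbon with the methylene arm. The two products are isomers, with the same atoms and a different connectivity.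

Open questions for later. How high is each barrier, measured from the same two separated molecules? Do the two barriers differ by enough to tell them apart? At each saddle point, how far has each new bond come, and which of the pair has come further? Do the charges on the reacting carbons differ from one orientation to the other?

A note for all the bond talk below: the charges are IAO charges and the bond orders are of Wiberg's kind, in the IAO basis, at B3LYP-D3(BJ)/def2-SVP. As for where the saddle points stand on their paths, the transition state is early in both paths.

Now the heights. What follows is electronic energy at ωB97M-V/def2-TZVP on geometries from B3LYP-D3(BJ)/def2-SVP in the gas phase, with each barrier counted from the separated molecules, wherever nothing else is named. Set side by side, the barrier in electronic energy above the separated molecules at ωB97M-V/def2-TZVP//B3LYP-D3(BJ)/def2-SVP in the gas phase on the lighter-group carbon to carbonyl carbon path, 12.5 kcal/mol, and that on the heavier-group carbon to carbonyl carbon path, 12.6 kcal/mol, are about the same. Put as a gap, the barrier in electronic energy above the separated molecules at ωB97M-V/def2-TZVP//B3LYP-D3(BJ)/def2-SVP in the gas phase of the heavier-group carbon to carbonyl carbon path and that of the lighter-group carbon to carbonyl carbon path lie 0.1 kcal/mol apart, which counts as about the same. For the verdict, the lighter-group carbon to carbonyl carbon path and the heavier-group carbon to carbonyl carbon path lie too close to name a winner.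

Next, each saddle point on its own, one pairing at a time. Take C5-C2 and C9-C6: at the transition state of the lighter-group carbon to carbonyl carbon path, C9-C6 is less advanced than C5-C2. Now the other pairing, C5-C6 and C9-C2: C5-C6 is further along than C9-C2 at the transition state of the heavier-group carbon to carbonyl carbon path. The two paths are about the same in the mean share of their change in bond order that the two forming bonds have made, the charge on C5 and the synchronicity, all at the transition state.

What differs, then? Start at the carbon with the two fluorines, where the charge on C9 at the transition state of the lighter-group carbon to carbonyl carbon path, 0.41 e, is more positive than that at the transition state of the heavier-group carbon to carbonyl carbon path, 0.38 e. Then come the two carbons of the former triple bond. The calculation has a charge of 0.04 e on C2 at the transition state of the lighter-group carbon to carbonyl carbon path, along with a charge of -0.02 e on C6. For the other orientation, the saddle point carries a charge of 0.09 e on C2 at the transition state of the heavier-group carbon to carbonyl carbon path, along with a charge of -0.08 e on C6.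

That leaves the two isomeric products, each with its ring closed. Here the reaction energy in electronic energy between the separate, relaxed molecules of the two sides at ωB97M-V/def2-TZVP//B3LYP-D3(BJ)/def2-SVP in the gas phase on the lighter-group carbon to carbonyl carbon path, -73.2 kcal/mol, and that on the heavier-group carbon to carbonyl carbon path, -73.7 kcal/mol, are about the same. One last look at the barriers, for comparison with the heights above: the barrier in electronic energy above the separated molecules at B3LYP-D3(BJ)/def2-SVP in the gas phase on the lighter-group carbon to carbonyl carbon path, 7.2 kcal/mol, and that on the heavier-group carbon to carbonyl carbon path, 6.3 kcal/mol, are about the same.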